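Start with what sits on the reacting carbons. The diene partner is `CO[c:1]1[cH:2][cH:3]o[cH:7]1`, a five-membered ring with one oxygen, and its methoxy group stands on C1, next to the ring terminus C7. The other terminus, C3, carries only hydrogen and is joined to C2. The second partner is `[CH2:9]=[CH:5]C(N)=O`, where the primary amide group hangs on C5 and C9 is the bare methylene end. In the product `CO[C:1]1=[CH:2][C@H:3]2[CH2:9][C@H:5](C(N)=O)[C@@H:7]1O2` two bonds form: C3-C9 forms and C7-C5 forms. The ring oxygen ends up as a bridge, C5-C9, C1-C7 and C2-C3 drop to single bonds, and C2-C1 rises to a double bond that still carries the methoxy group. The amide-bearing carbon is thus tied to the terminus beside the methoxy carbon. At the transition state the reacting atoms form a ring of six atoms, in the exo shape with the amide s-cis.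

The forecaster reasoned that the methoxy group would push electron density toward C7 and that the amide would leave C9 as the poorer end of the alkene. It thought that this pairing of ends should cost something in the barrier. The forecaster argued that the delocalisation given up by the ring would offset what two new single bonds bring, and that the oxygen bridge should take away a further part. It therefore expected an ordinary height for the barrier and a reaction energy only moderately on the product side.

For everything that comes next, the level is ωB97M-V/def2-TZVP//B3LYP-D3(BJ)/def2-SVP in the gas phase and the energies are given in electronic energy, unless something else is named; a barrier is counted from the separated molecules. For this saddle point the calculation gives a barrier in electronic energy above the separated molecules at ωB97M-V/def2-TZVP//B3LYP-D3(BJ)/def2-SVP in the gas phase that comes to 18.3 kcal/mol. On the height of the climb, the blind forecast of 18.0 kcal/mol for the barrier in electronic energy above the separated molecules at ωB97M-V/def2-TZVP//B3LYP-D3(BJ)/def2-SVP in the gas phase lies 0.3 kcal/mol under the calculated value and counts as a hit. The product side comes out with a reaction energy in electronic energy between the separate, relaxed molecules of the two sides at ωB97M-V/def2-TZVP//B3LYP-D3(BJ)/def2-SVP in the gas phase that comes to -22.3 kcal/mol. The blind forecast of -14.0 kcal/mol for the reaction energy in electronic energy between the separate, relaxed molecules of the two sides at ωB97M-V/def2-TZVP//B3LYP-D3(BJ)/def2-SVP in the gas phase lies 8.3 kcal/mol over the calculated value.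

The same saddle point can be quoted in other kinds of energy. With the vibrations at rest counted in, one finds a barrier in electronic energy with zero-point energy above the separated molecules at ωB97M-V/def2-TZVP//B3LYP-D3(BJ)/def2-SVP in the gas phase that comes to 20.0 kcal/mol. The enthalpy of activation is the difference in heat content between the saddle point and the starting molecules, thermal energy included. Here, going from electronic energy to enthalpy at B3LYP-D3(BJ)/def2-SVP in the gas phase moves the barrier, counted from the separated molecules, by 0.9 kcal/mol, which counts as about the same. Next, going from electronic energy to free energy (harmonic, 1 atm) at B3LYP-D3(BJ)/def2-SVP in the gas phase raises the barrier, counted from the separated molecules, by 14.9 kcal/mol. With the soft vibrations handled the other way, going from electronic energy to free energy (low modes after Grimme, 1 atm) at B3LYP-D3(BJ)/def2-SVP in the gas phase raises the barrier, counted from the separated molecules, by 15.4 kcal/mol.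

The method can also be changed while the geometries stay put: with the saddle point and the minima on both sides kept as optimised at B3LYP-D3(BJ)/def2-SVP, the barrier in electronic energy above the separated molecules in the gas phase comes to 15.0 kcal/mol at B3LYP-D3(BJ)/def2-SVP, 22.4 kcal/mol at B3LYP/6-31G(d), 13.9 kcal/mol at B3LYP-D3(BJ)/6-31G(d), 14.6 kcal/mol at M06-2X/6-31G(d) and 18.3 kcal/mol at ωB97M-V/def2-TZVP. For the functional stripped of its correction, set against B3LYP-D3(BJ)/def2-SVP, B3LYP/6-31G(d)//B3LYP-D3(BJ)/def2-SVP raises the barrier, counted from the separated molecules, by 7.4 kcal/mol, both in electronic energy in the gas phase. As for the remaining functional, set against B3LYP-D3(BJ)/def2-SVP, M06-2X/6-31G(d)//B3LYP-D3(BJ)/def2-SVP moves the barrier, counted from the separated molecules, by 0.4 kcal/mol, which counts as about the same, both in electronic energy in the gas phase. For a chemist who thinks in molar concentrations, the figure to carry away is a barrier in free energy (harmonic, 1 M) above the separated molecules at ωB97M-V/def2-TZVP//B3LYP-D3(BJ)/def2-SVP in the gas phase that comes to 31.3 kcal/mol.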